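The forecaster thought of a ring-opening cycloaddition on first seeing `C=[C:4]1O[C:6]1=O.C=[C:2]=[NH:7]>>C=[c:2]1[nH:7][c:6](=O)o[c:4]1=C`. Partner A is `C=[C:2]=[NH:7]`, which bears C2 and N7, and partner B is `C=[C:4]1O[C:6]1=O`, which bears C4 and C6. Partner B carries a three-membered ring of C4, C6 and one oxygen, with a methylene group on C4 and a carbonyl oxygen on C6. Partner A is a chain of three heavy atoms: a methylene carbon, C2 and N7, linked by double bonds. In the product, C2, N7, C6, the ring oxygen and C4 make up a five-membered ring. Two bonds form, C4-C2 and N7-C6, and C6-C4 breaks.

The forecaster pictured the three-membered ring as a latent dipole with a cationic end at C4 and a carbanion-like end at C6, which is probably the wrong way round, since a carbonyl carbon such as C6 is normally electrophilic. It reasoned that partner A would enter as the two-atom component. On that picture, the forecaster expected the methylene group and the ring oxygen to stabilise C4 and to make the ring opening the leading motion. It concluded that C6-C4 would already be stretched at the transition state. The forecaster reasoned that N7-C6 would stay long as the bond closing the ring at what it took for the less polarised end, though that carbonyl end is probably the more polarised one. The forecaster concluded that a stretched breaking bond beside a long forming bond would make the transition state central. The barrier should owe its height to the carbon-carbon bond that has to break within the ring.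

The calculation now takes over, beginning with the geometry. The path runs in one stage. The reacting atoms C4, C2, N7 and C6 form a ring of four atoms at the transition state. The optimised structure has an N7-C6 distance of 1.50 Å at the transition state, and the path ends at an N7-C6 distance of 1.38 Å at the product end of the path. The blind forecast of 2.45 Å for N7-C6 at the transition state came out 0.95 Å too long. The ring bond starts at a C6-C4 distance of 1.41 Å at the reactant end of the path and stands at a C6-C4 distance of 1.61 Å at the transition state. The forecast of 2.05 Å for C6-C4 came out 0.44 Å too long. The remaining contact stands at a C4-C2 distance of 2.29 Å and ends at a C4-C2 distance of 1.48 Å at the product end of the path.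

Energy is the next question. The level is ωB97M-V/def2-TZVP//B3LYP-D3(BJ)/def2-SVP in the gas phase and the energies are given in electronic energy, unless something else is named; a barrier is counted from the separated molecules. Of the two pairings of frontier orbitals, the gap from the HOMO of partner A to the LUMO of partner B at B3LYP-D3(BJ)/def2-SVP, 4.8 eV, is smaller than the gap from the HOMO of partner B to the LUMO of partner A at B3LYP-D3(BJ)/def2-SVP, 7.7 eV. Bringing the partners into their transition-state shapes has a price, and the electronic distortion energy of partner A at B3LYP-D3(BJ)/def2-SVP in the gas phase, 17.9 kcal/mol, is smaller than that of partner B, 42.8 kcal/mol. Against that cost stands an electronic interaction energy of -24.8 kcal/mol between the two distorted partners at the transition state at B3LYP-D3(BJ)/def2-SVP in the gas phase. The climb comes out first as a barrier of 35.9 kcal/mol in electronic energy above the separated molecules at B3LYP-D3(BJ)/def2-SVP in the gas phase. The final figure for the climb is a barrier of 42.3 kcal/mol in electronic energy above the separated molecules at ωB97M-V/def2-TZVP//B3LYP-D3(BJ)/def2-SVP in the gas phase. The blind forecast of 30.0 kcal/mol for the barrier in electronic energy above the separated molecules at ωB97M-V/def2-TZVP//B3LYP-D3(BJ)/def2-SVP in the gas phase came out 12.3 kcal/mol too low.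

How far the bonds have come remains to be read. Charges are IAO charges and bond orders are Wiberg bond orders in the IAO basis, at B3LYP-D3(BJ)/def2-SVP. The saddle point carries a bond order of 0.81 for N7-C6 at the transition state, beside a bond order of 0.64 for C6-C4 and a bond order of 0.21 for C4-C2. The link between C2 and N7 in partner A shows a bond order of 1.60 for N7-C2. In terms of progress, N7-C6 has made 72% of its change in bond order, C6-C4 has made 36% of its change in bond order, and C4-C2 has made 20% of its change in bond order. The forecast that the ring opening would be the leading motion does not hold: N7-C6 is ahead of C6-C4. On average the three forming and breaking bonds stand at 43% of their change in bond order, with a synchronicity of 0.66 at the transition state. The blind forecast that the transition state would be central holds: the transition state is central.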